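How far apart are the two barriers a paper can quote for a step like this one?

The ring in which the bonds change has six atoms at the saddle point of this reaction: `C[CH:6](C)[CH3:8].N/[N:2]=[CH:9]\N>>C[C:6](C)=[CH2:8].N[NH:2][CH2:9]N`. Sorted by what happens to the bonds, this step stands with steps that start from two molecules, from a public data set, recomputed at one level, in which likewise a carbon-hydrogen bond forms, a hydrogen-nitrogen bond forms, two carbon-hydrogen bonds break, a carbon-carbon single bond becomes a double bond and a carbon-nitrogen double bond becomes a single bond. Of a structure only the changing bonds, and which of them have an atom in common, decide on membership; 9 non-hydrogen atoms is the largest member's size.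

Isobutane is one of the two molecules. Its central carbon C6 bears H6 and two methyl groups, and its third methyl carbon, C8, bears H8 and two further hydrogens. The other molecule is an open chain of four heavy atoms: C9 bears a hydrogen and an amino group, and it is double-bonded to N2, which bears an amino group of its own. Two bonds to hydrogen break and two form. C6-H6 breaks and H6-C9 forms at the carbon end of that double bond. C8-H8 breaks and H8-N2 forms at its nitrogen end. Between the heavy atoms, C6-C8 rises to a double bond and C9-N2 drops to a single bond. The products carry what is new: isobutene has the double bond C6-C8, with C8 now a methylene end, and in the other product C9 bears two hydrogens and its amino group while N2 bears the former H8 and its amino group.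

The two barriers told here count from the separated molecules; in this class two molecules meet at the saddle point; all at B3LYP-D3(BJ)/def2-SVP, geometries and harmonic frequencies too, as ideal gases at 298.15 K and 1 atm each. The Gibbs free energy of activation is the electronic barrier plus the changes in zero-point energy and thermal enthalpy, plus the entropy term, which is minus the temperature times the change in entropy. This step's barrier: 55.5 kcal/mol in electronic energy, 62.8 kcal/mol in free energy; the correction is +7.3 kcal/mol. Taken alone the entropy term amounts to +11.6 kcal/mol; joining two freely moving molecules into one unit at the saddle point trades translation and rotation for vibration. +8.6 kcal/mol is the median correction over 43 of the class's steps, and +7.4 kcal/mol to +9.4 kcal/mol holds four in five of them; the step told here lies under that range. On a further step of the class add 8.6 kcal/mol to the electronic barrier and keep a margin of 1.2 kcal/mol: that held in at least four of five counted steps. Here: 55.5 kcal/mol plus 8.6 kcal/mol makes 64.1 kcal/mol, against 62.8 kcal/mol computed: 1.3 kcal/mol apart, outside the margin. On the same geometries the more reliable ωB97M-V/def2-TZVP gives this step an electronic barrier of 64.4 kcal/mol.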